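The ethyl member: `CC[CH:6]=[C:5]=O.CC(C)[C:1](C)=[C:9]=O>>CC[C@H:6]1[C:5](=O)[C@:1](C)(C(C)C)[C:9]1=O`

The methoxy member: `CO[CH:6]=[C:5]=O.CC(C)[C:1](C)=[C:9]=O>>CO[C@H:6]1[C:5](=O)[C@:1](C)(C(C)C)[C:9]1=O`

The pair shown is made of two reactions of a single class: each time, from left to right as drawn, a [2+2] cycloaddition of two ketenes to a cyclobutane-1,3-dione.

Both members share one left-hand molecule, the ketene in which C1 carries a methyl and an isopropyl group and is double-bonded to C9, with C9 double-bonded to oxygen. The other left-hand molecule is also a ketene, with C6 double-bonded to C5 and C5 double-bonded to oxygen; C6 carries one hydrogen and one other group. The right-hand side of each reaction is a single molecule, a four-membered carbon ring that runs C6, C5, C1, C9 and back to C6. C5 and C9 are the ring's two carbonyl carbons. In both members two bonds form, C6-C9 and C5-C1. C6-C5 drops to a single bond, and C1-C9 drops to a single bond. No bond between labelled atoms is gone entirely. The group that is changed sits on C6: the ethyl member has an ethyl group there, joined through its methylene carbon, and the methoxy member has a methoxy group, joined through its oxygen. On the left-hand side that group stands on the ketene carbon C6, and on the right-hand side on the ring atom C6, so on each side it sits directly on an atom whose bonds change.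

The four numbers rest on the structures optimised at B3LYP-D3(BJ)/def2-SVP, on which the harmonic frequencies are computed at the same level; a difference of 1.0 kcal/mol or less is too close to call; above that, the lower reaction energy is the more negative or less positive one; the four reaction energies are computed at B3LYP-D3(BJ)/def2-SVP for the gas phase; a reaction energy is, for both members, the difference between the separate, relaxed molecules of the two sides, left-hand side subtracted from right-hand side; in the free energies the temperature is 298.15 K and each molecule is an ideal gas at 1 atm; a product that is one molecule has less free motion than the two reactants had, and only the free energy counts that loss of entropy. In electronic energy, -32.7 kcal/mol is computed as the reaction energy of the ethyl member, -36.5 kcal/mol as that of the methoxy member; the difference comes to 3.8 kcal/mol, and the lower value belongs to the methoxy member. The ethyl member's reaction energy in free energy amounts to -15.4 kcal/mol, the methoxy member's to -19.3 kcal/mol, so that the methoxy member lies 3.9 kcal/mol lower. The methoxy member's reaction energy less the ethyl member's equals the energy of an exchange on paper, in which the methoxy member's reaction runs forwards and the ethyl member's backwards. Between electronic energy and free energy the shifts in reaction energy are +17.3 kcal/mol for the ethyl member, +17.2 kcal/mol for the methoxy member; with its sign, the difference is -3.8 kcal/mol before and -3.9 kcal/mol after the change, 0.1 kcal/mol apart. In this class, where 31 pairs of 32 reactions are counted, the median sizes are 16.9 kcal/mol for the shift of a reaction energy and 0.5 kcal/mol for the change of a difference; in eight pairs out of ten the change stays at 0.8 kcal/mol or less; of 25 pairs with a lower member in electronic energy, that member is still the lower in free energy in 24, the other one in none, and the call is too close in 1; the pairs counted for the class include this pair. Looking ahead to the next pair of this class, take the difference in free energy to be its value in electronic energy: within 0.8 kcal/mol of that value eight times out of ten; the lower member stays the lower in 24 of 25 pairs that can be ranked; a difference changes by 0.5 kcal/mol in the median, a reaction energy on its own shifts by 16.9 kcal/mol: at least twice as much; whether the harmonic treatment is right in itself, these counts do not say. The rule, applied to this pair, misses by 0.1 kcal/mol, within the 0.8 kcal/mol allowed; in electronic energy as in free energy, the lower reaction energy belongs to the methoxy member.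

How often such an estimate holds was counted on some computed cases of the class; for further cases it may hold less often.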